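The reactant `CC(C)/[CH:7]=[CH:4]\[CH2:5][N:8]=[N+:9]=[N-:2]` bears an isopropyl group on the alkene carbon C7 and an azide group on the methylene carbon C5, and it gives `CC(C)[C@H:7]([CH:4]=[CH2:5])[N:2]=[N+:9]=[N-:8]`. The step drawn here, read from left to right, is a [3,3]-sigmatropic shift of an allylic azide (Winstein rearrangement). C4 stands between the two reacting carbons, joined to C7 by a double bond drawn cis, with the isopropyl group and C5 on the same side. The azide chain runs from C5 through N8 and the central N9 to the terminal N2, which carries the formal negative charge. In the step, N2-C7 forms and N8-C5 breaks. C5-C4 rises to a double bond, and C4-C7 drops to a single bond. New in the product is a terminal vinyl group with C5 as its methylene end; C7 is a stereocentre bearing hydrogen, the isopropyl group, the vinyl group and the azide through N2, whose terminal N8 now has the formal negative charge. In the steps of this class one molecule passes through the saddle point; either barrier is a height above the reactant at its lowest located minimum; energies, harmonic frequencies and geometries are from B3LYP-D3(BJ)/def2-SVP, gas phase. The zero-point energy is the vibrational energy left at absolute zero; the saddle point's share less the starting point's is added to the electronic barrier. This step shows 24.8 kcal/mol as electronic barrier and 23.6 kcal/mol with zero-point energy, hence a correction of -1.2 kcal/mol. The class is counted over 141 steps: their median correction is -1.3 kcal/mol, and four in five of them fall between -1.6 kcal/mol and -1.1 kcal/mol; the step told here lies inside that range. With only the electronic barrier of a further step in hand: take off 1.3 kcal/mol, keep 0.3 kcal/mol as margin; at least four of five counted steps lay inside. The rule's answer for this step is 23.5 kcal/mol, the calculated barrier 23.6 kcal/mol; they part by 0.1 kcal/mol: inside the margin.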